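`O=c1o[cH:6][cH:4][cH:5][cH:1]1.C/[CH:7]=[CH:8]/C>>C[C@@H:7]1[C@H:1]2C(=O)O[C@H:6]([CH:4]=[CH:5]2)[C@H:8]1C`

`O=c1o[cH:6][cH:4][cH:5][cH:1]1.CS/[CH:7]=[CH:8]/C>>CS[C@@H:7]1[C@H:1]2C(=O)O[C@H:6]([CH:4]=[CH:5]2)[C@H:8]1C`

Each of the two reactions drawn here, read from left to right, is a Diels-Alder reaction of a 2-pyrone with an alkene.

In both the methyl member and the methylthio member, the diene is the same six-membered ring, a pyrone. Its carbonyl carbon is bonded to C1, its ring oxygen is bonded to C6, and the four remaining ring atoms run C1, C5, C4, C6, with double bonds drawn at C1-C5 and C4-C6. The partner in each member is a trans alkene with the double bond C7-C8, and C8 bears a methyl group in both. Two bonds form, C1-C7 and C6-C8, and no bond breaks. C1-C5 and C4-C6 each drop to a single bond, C5-C4 rises to a double bond, and C7-C8 drops to a single bond. The one group that is changed stands on C7, an atom that gains a bond: a methyl group in the methyl member, and a methylthio group, attached through its sulfur, in the methylthio member. Each product is a bridged bicyclic lactone with C1 and C6 as bridgeheads. Three two-atom bridges link them: the carbonyl carbon with the ring oxygen, C5 with C4, and C7 with C8.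

The barriers are given at B3LYP-D3(BJ)/def2-SVP, in the gas phase, all of them; both members' barriers are counted from the separated molecules; two barriers that lie 1.0 kcal/mol or less apart count as too close to call; each structure is optimised at B3LYP-D3(BJ)/def2-SVP, and the harmonic frequencies are computed on it at the same level; a free energy here means 298.15 K and an ideal gas at 1 atm for every molecule; the free energy, unlike the electronic energy, counts that two separate molecules give up free motion to reach one saddle point.

The barriers in electronic energy are 17.9 kcal/mol for the methyl member and 14.1 kcal/mol for the methylthio member: the methylthio member has the lower barrier, by 3.8 kcal/mol.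

In free energy, the methyl member has a barrier of 32.6 kcal/mol and the methylthio member one of 29.3 kcal/mol: the methylthio member has the lower barrier, by 3.3 kcal/mol.

The change from electronic energy to free energy moves the methyl member's barrier by +14.7 kcal/mol and the methylthio member's by +15.2 kcal/mol; the methylthio member's barrier less the methyl member's makes a gap of -3.8 kcal/mol before the change and of -3.3 kcal/mol after, a move of 0.5 kcal/mol.

For the 178 pairs counted in this class, which 125 reactions make up, a gap moves by 0.4 kcal/mol in the median where a barrier moves by 15.0 kcal/mol (sizes alone), and by 0.7 kcal/mol or less in eight pairs of ten; where the gap is called in electronic energy, in 128 pairs, the order holds in free energy in 116, turns in 1 and is too close to call in 11; this pair is among those counted.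

Should a further pair of this class come up, the gap in electronic energy stands for the gap in free energy, give or take 0.7 kcal/mol in eight cases of ten; the barriers themselves move at least twice as far: 15.0 kcal/mol in the median against 0.4 kcal/mol; these numbers leave aside how near the harmonic treatment comes to the truth.

Worked on this pair: a move of 0.5 kcal/mol, within the allowance of 0.7 kcal/mol; the pair's order holds: the methylthio member has the lower barrier in electronic energy and in free energy.

How often such an estimate holds was counted on some computed cases of the class; for further cases it may hold less often.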